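Student: In `OC[C:7]([CH2:9][CH2:8][CH:4]=[CH2:6])=[CH2:5]>>OC[C:7](=[CH2:9])[CH2:5][CH2:6][CH:4]=[CH2:8]`, which bonds change, and how high is the barrier?

Tutor: The ring of atoms in which the bonds change is a ring of six at the saddle point, made up of C5, C7, C9, C8, C4 and C6, and at the saddle point it has the shape of a boat. Now walk along the reactant as drawn. C7 carries the hydroxymethyl group and is doubly bonded to C5, a methylene end. C7 is also bonded to C9, a methylene carbon. C9 is bonded to C8, a second methylene carbon, and C8 is bonded to C4. C4 is doubly bonded to C6, the other methylene end. So the reactant has two carbon-carbon double bonds, C7-C5 and C6-C4, with the single bond C8-C9 in the middle of the chain between them. C5 and C6 are the two ends of this open chain, and nothing joins them yet.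

Now read the product as drawn. C6-C5 forms, so the two old ends are joined. C8-C9 breaks, so the old middle of the chain is gone. C4-C8 rises to a double bond and C9-C7 rises to a double bond, and C6-C4 drops to a single bond and C7-C5 drops to a single bond. One bond forms, one breaks, and the two double bonds stand in new places. Each of the six edges of the ring at the saddle point is one of these bonds. C9 and C8, the methylene carbons of the old chain, are now the methylene ends, and C5 and C6 are now the methylene carbons of the new chain. The hydroxymethyl group stays on C7, and its oxygen takes part in none of the bonds that change. C7 keeps one double bond on each side of the arrow, to C5 in the reactant and to C9 in the product. Without its labels, each side of the arrow is `C=CCCC(=C)CO`.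

Each number in a solvent rests on single points at the gas-phase geometries, in electronic energy at B3LYP-D3(BJ)/def2-SVP, and is set against the gas phase; the barrier is counted from the minimum at the reactant end of the path; up to 0.5 kcal/mol counts as about the same. The calculation finds a barrier of 38.0 kcal/mol in the gas phase. With the conductor-like model, acetonitrile lowers the barrier by 0.4 kcal/mol; toluene lowers it by 0.2 kcal/mol: both count as about the same as in the gas phase. With SMD, acetonitrile lowers the barrier by 0.6 kcal/mol; toluene lowers it by 0.3 kcal/mol: the second counts as about the same as in the gas phase. The conductor-like model and SMD lie within 0.5 kcal/mol of each other in the barrier, for each solvent. The charges are IAO charges. The labelled atoms are the six carbons of the chain as drawn, C5, C7, C9, C8, C4 and C6, and at them C6-C5 forms, C8-C9 breaks, C4-C8 and C9-C7 rise to double bonds, and C6-C4 and C7-C5 drop to single bonds. At the transition state the labelled atoms bear about as much charge, signs aside, as at the reactant end of the path. In every 100 steps computed alike whose labelled atoms bear about as much charge, signs aside, at the transition state, acetonitrile in the conductor-like model lowers the barrier in 54, raises it in 13 and leaves it about the same in 33: this step belongs to the 33 with about the same barrier; in SMD acetonitrile lowers this step's barrier.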